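The forecaster could see two drawn structures, the reactant `N/[N:9]=[N:7]/[CH2:1][C:4](N)=O` and the product `N[N:9]([N:7]=[CH2:1])[C:4](N)=O`, and the list of bonds that change. It could see no length, no bond order and no energy from any calculation.

What do the drawings alone say? In the reactant the carbamoyl carbon C4 is bonded to the methylene carbon C1. In the product it is bonded to the nitrogen N9. So C1-C4 breaks and C4-N9 forms. The drawn double bond of the reactant lies between N9 and N7, that of the product between N7 and C1. The four reacting atoms C1, C4, N9 and N7 form a ring of four atoms at the transition state.

How high did the barrier look from there? The forecaster reasoned that breaking a carbon-carbon single bond in a four-centre arrangement would be costly. It thought that the amino group on C4 would make this carbon a poorer partner for the incoming nitrogen, while the amino group on N9 should help that nitrogen to attack. The forecaster expected the product to lie below the reactant, and it thought that this would temper the barrier somewhat.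

What geometry did it picture? The forecaster pictured C4 bridging C1 and N9 and expected the breaking bond to be stretched. It guessed that the forming bond would be a little shorter than the breaking one, because the bridging carbon should sit close to both partners. The forecaster judged that a four-membered arrangement would be tight and more or less symmetric, and it guessed a central transition state.

The energies are electronic energies at B3LYP-D3/TZVP in the gas phase, each side as the set optimised it: the energies and the saddle point come from the RGD1 data set, which assigned the saddle point to this reaction with a trained classifier and reports no path followed from it at a DFT level. Ours are the bond orders (Wiberg, IAO basis) and the IAO charges, at B3LYP-D3(BJ)/def2-SVP on the set's geometries.

Where does C4 sit at the saddle point? On the side of the new bond the optimised structure has C4-N9 at 1.94 Å at the transition state. The forecast of 1.95 Å for C4-N9 is 0.01 Å longer than the calculated value and counts as a hit.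

And the bond to the methylene carbon? The same structure shows C1-C4 at 2.22 Å. On this distance, the forecast of 2.05 Å for C1-C4 is 0.17 Å shorter than the calculated value.

How far have the two bonds changed? In bond order, C4-N9 has made 40% of its change in bond order, and C1-C4 has made 64% of its change in bond order. C1-C4 is further along than C4-N9 at the transition state. For the pair, the two forming and breaking bonds have made 52% of their change in bond order on average at the transition state. Now the look of the saddle point: the blind forecast that the transition state would be central holds: this is a central transition state.

How do the two sides stand in energy? Between reactant and product the calculation gives a 3.6 kcal/mol reaction energy. The forecaster's guess that the product would lie below the reactant does not hold at this level. For the way back there is a reverse barrier above the product that comes to 64.6 kcal/mol.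

How high is the forward climb? It comes out as a barrier above the reactant that comes to 68.2 kcal/mol. As to that height, the blind forecast of 38.0 kcal/mol for the barrier lies 30.2 kcal/mol under the calculated value.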